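Look at the two ends of the diene `[CH2:9]=[CH:6]/[CH:3]=[CH:4]/C(F)(F)F`. C4, one terminus of the four-carbon chain, carries a trifluoromethyl group and one hydrogen. C9, the other terminus, is a bare methylene end with two hydrogens and no substituent. C3 and C6, the two inner carbons, carry one hydrogen each, and the double bond between C4 and C3 is drawn trans. The partner is the aldehyde `[O:1]=[CH:7]C1CC1`. C7 is its carbonyl carbon, with one hydrogen and a cyclopropyl ring attached directly, and O1 is its carbonyl oxygen, with nothing else on it. As drawn, the bonds inside the trifluoromethyl group and the cyclopropyl ring stay as they are.

The whole change is `FC(F)(F)/[CH:4]=[CH:3]/[CH:6]=[CH2:9].C1CC1[CH:7]=[O:1]>>FC(F)(F)[C@H:4]1[CH:3]=[CH:6][CH2:9][C@H:7](C2CC2)[O:1]1`. Two bonds form in the same step. C9-C7 forms, joining the methylene end to the carbonyl carbon, and C4-O1 forms, joining the carbon with the trifluoromethyl group to the carbonyl oxygen. Around the chain, C9-C6 drops to a single bond, C3-C4 drops to a single bond and C6-C3 rises to a double bond. In the aldehyde, C7-O1 drops to a single bond.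

The product is `FC(F)(F)[C@H:4]1[CH:3]=[CH:6][CH2:9][C@H:7](C2CC2)[O:1]1`, a six-membered ring made of five carbons and one oxygen. The trifluoromethyl group ends up on C4, now a ring carbon bearing one hydrogen. The cyclopropyl ring stays on C7, also a ring carbon bearing one hydrogen. The ring oxygen therefore has one of these substituted carbons on each side. The ring keeps one carbon-carbon double bond, and the methylene carbon C9 links it to C7. Both C4 and C7 are drawn as stereocentres.

A card of this reaction's class is counted over 36 reactions that we have computed ourselves, each with a path that joins its two ends; each is, as drawn, a hetero-Diels-Alder reaction of a diene with a heterodienophile; all of them are computed here along the path that takes the exo approach, and pair butadiene or a 1-substituted open-chain diene with an aliphatic aldehyde. Energies are electronic energies at ωB97M-V/def2-TZVP//B3LYP-D3(BJ)/def2-SVP in the gas phase; a barrier counts from the separated molecules. The card's barriers have a median of 27.4 kcal/mol; eight of ten lie between 21.1 kcal/mol and 30.8 kcal/mol. The card's test on itself: each member is left out in turn and given the median of the others; the mean absolute error is 2.8 kcal/mol, and 50% of the estimates lie within two kcal/mol. For this reaction the estimate, the median of the other members, is 27.4 kcal/mol. The calculation gives a barrier of 31.5 kcal/mol. This barrier lies over the upper end of the span in which eight of ten of the card's barriers lie. At 4.1 kcal/mol too low, the estimate's miss is larger than the card's mean error of 2.8 kcal/mol. At the saddle point, C9-C7 measures 2.00 Å to 2.19 Å in eight of ten of the card's reactions, 2.08 Å by the card's estimate and 2.08 Å in the calculation; C4-O1 measures 1.87 Å to 2.05 Å in eight of ten of the card's reactions, 1.99 Å by the card's estimate and 1.96 Å in the calculation. By how far its bonds have changed, this is a central transition state.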